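The bonds that have to be made, and those whose drawn order has to change, all run between labelled atoms of this reaction: `[CH:6]#[N+:5][NH-:3].C[C:9](C)=[CH:7]C#N>>C[C:9]1(C)[NH:3][N:5]=[CH:6][C@H:7]1C#N`. As drawn, from left to right, this step is a 1,3-dipolar cycloaddition of a nitrile imine to an alkene.

Two bonds form, C6-C7 and N3-C9, and neither exists in the starting molecules. The nitrile imine is a chain of three heavy atoms: C6, N5 and N3. C6 carries one hydrogen and is joined to N5 by a triple bond. N5 bears the formal positive charge and is joined by a single bond to N3, which carries one hydrogen and the formal negative charge. The ends of this chain are C6 and N3, and these are the two atoms that take up new partners. The alkene has its double bond between C7 and C9. C9 carries two methyl groups and no hydrogen, while C7 carries one hydrogen and the cyano group. The cyano group is drawn unchanged on the right-hand side. In the new pairing, C6 meets C7, the carbon with the cyano group, and N3 meets C9, the carbon with the two methyl groups. C6-N5 drops to a double bond, and C7-C9 drops to a single bond. N5-N3 is drawn as a single bond on each side. The product is a neutral five-membered ring of C6, C7, C9, N3 and N5, with the formal charges gone. In it, C9 bears its two methyl groups, N3 and C6 each keep their hydrogen, and C7, drawn with a defined configuration, bears its hydrogen and the cyano group.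

Barriers from the separated molecules, in electronic energy, in the gas phase, on geometries optimised at B3LYP-D3(BJ)/def2-SVP. At B3LYP-D3(BJ)/def2-SVP this step's barrier is 5.4 kcal/mol, at ωB97M-V/def2-TZVP 8.3 kcal/mol: a move by +2.9 kcal/mol. Its class, 173 steps computed alike, has a median of +3.7 kcal/mol for that change, with eight of ten from +3.0 kcal/mol to +5.3 kcal/mol: this step lies under the lower end of that span. A next step of this class computed alike: its barrier at B3LYP-D3(BJ)/def2-SVP plus the class's median, give or take 1.6 kcal/mol, is what to expect at ωB97M-V/def2-TZVP: it held in eight of ten or more of these steps. On this step itself 5.4 kcal/mol with the median added gives 9.1 kcal/mol, 0.8 kcal/mol from the 8.3 kcal/mol at ωB97M-V/def2-TZVP: within that allowance.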